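Notes to self on the addition of `CC(=O)[C:7]#[N+:5][O-:4]` to `C/[CH:3]=[CH:9]/C#N`. Start with the drawing. C7 carries an acetyl group and is joined to N5, which bears the formal positive charge; O4 bears the negative one. On the alkene, C3 has a methyl group and C9 has a cyano group, and these two groups are drawn trans across the double bond. Two bonds form, C7-C9 and O4-C3, so a ring closes, and the reacting atoms make a ring of five atoms at the transition state. The product is `CC(=O)C1=NO[C@@H](C)[C@@H]1C#N`.

Now the view from the structures alone. The forecaster reasoned that the acetyl group pulls electron density from the dipole and that the cyano group does the same to the alkene. With both partners depleted, the orbital match should be mediocre, so the barrier was expected to sit somewhat above that of a plain alkene. The forecaster thought that having the acetyl and cyano groups on neighbouring ring atoms would add some repulsion. For the reaction energy, the forecaster argued that two pi bonds are traded for two sigma bonds, which should release a lot of energy. It reasoned that conjugation of the acetyl group with the remaining carbon-nitrogen double bond would help the product somewhat.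

Convention for these notes: what follows is electronic energy at ωB97M-V/def2-TZVP on geometries from B3LYP-D3(BJ)/def2-SVP in the gas phase wherever nothing else is named, with each barrier counted from the separated molecules. For this saddle point the calculation finds a 12.5 kcal/mol barrier in electronic energy above the separated molecules at ωB97M-V/def2-TZVP//B3LYP-D3(BJ)/def2-SVP in the gas phase. The blind forecast of 12.0 kcal/mol for the barrier in electronic energy above the separated molecules at ωB97M-V/def2-TZVP//B3LYP-D3(BJ)/def2-SVP in the gas phase lies 0.5 kcal/mol under the calculated value and counts as a hit. On the energy released, the blind forecast of -45.0 kcal/mol for the reaction energy in electronic energy between the separate, relaxed molecules of the two sides at ωB97M-V/def2-TZVP//B3LYP-D3(BJ)/def2-SVP in the gas phase lies 4.2 kcal/mol over the calculated value.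

The same saddle point carries several numbers: keeping the structures of the saddle point and of the minima on both sides as B3LYP-D3(BJ)/def2-SVP gave them, the barrier in electronic energy above the separated molecules in the gas phase is 8.3 kcal/mol at B3LYP-D3(BJ)/def2-SVP, 13.1 kcal/mol at M06-2X/6-311+G(d,p), 8.5 kcal/mol at PBE0-D3(BJ)/def2-SVP and 12.5 kcal/mol at ωB97M-V/def2-TZVP. Against the geometry's own level, going from B3LYP-D3(BJ)/def2-SVP to M06-2X/6-311+G(d,p)//B3LYP-D3(BJ)/def2-SVP, in electronic energy in the gas phase, raises the barrier, counted from the separated molecules, by 4.8 kcal/mol. For the other functional on the same basis, going from B3LYP-D3(BJ)/def2-SVP to PBE0-D3(BJ)/def2-SVP//B3LYP-D3(BJ)/def2-SVP, in electronic energy in the gas phase, moves the barrier, counted from the separated molecules, by 0.2 kcal/mol, which counts as about the same.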